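The first reaction is `C=C(C[CH:11]=[CH2:12])[CH:6]([OH:4])[OH:1]>>C=C(C[CH:11]([OH:4])[CH3:12])[CH:6]=[O:1]`, and the second reaction is `N=[C:8]=[N:2]/[CH:3]=[CH:9]\N>>[H]/N=[C:8]1\[N:2]=[CH:3][CH:9]1N`. Do the barrier for the diol that hands a hydroxy group and a hydrogen across to its vinyl end and the barrier for the carbodiimide that closes up into a ring lie close to each other, in electronic energy and in free energy alike?

Take the first reaction. Its reactant, from here on the diol, is an open molecule of six carbon atoms and two oxygen atoms, with no ring anywhere: `C=C(C[CH:11]=[CH2:12])[CH:6]([OH:4])[OH:1]`. C6 is a geminal diol carbon: it carries two hydroxy groups, whose oxygens are O1 and O4, and H1 is the hydrogen on O1. C6 also carries one hydrogen of its own and is bonded to an alkene carbon, whose double bond runs to an unlabelled terminal methylene. That same alkene carbon is joined through a single methylene link to C11, and C11 is double-bonded to the terminal carbon C12. The diol therefore holds two carbon-carbon double bonds, kept apart by the methylene link, and C11 with C12 makes up its vinyl group.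

Six bonds change as drawn. Two bonds form: C12-H1 forms, which gives C12 a third hydrogen, and C11-O4 forms, which places a hydroxy group on C11. Two bonds break: O1-H1 breaks and C6-O4 breaks. Two other bonds change their order: C6-O1 rises to a double bond, and C11-C12 drops to a single bond. In the same step, then, the hydroxy group of O4 passes from C6 to C11, keeping its own hydrogen, and H1 passes from O1 to C12. At the transition state the reacting atoms form a ring of six atoms, running C11, O4, C6, O1, H1, C12 and back to C11.

The product is `C=C(C[CH:11]([OH:4])[CH3:12])[CH:6]=[O:1]`. C6 is now an aldehyde carbon with O1 as its carbonyl oxygen, and it remains attached to the alkene carbon with the terminal methylene, a part of the molecule that the step leaves as drawn. C11 is now a secondary alcohol carbon carrying O4, and C12 is a methyl carbon carrying the former H1. What stands at the end that was absent at the start is an aldehyde, a secondary alcohol and a methyl group; the geminal diol and the vinyl group are gone. The product, like the reactant, has no ring.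

Turn to the second reaction. Its reactant, from here on the carbodiimide, is `N=[C:8]=[N:2]/[CH:3]=[CH:9]\N`, an open molecule of three carbon atoms and three nitrogen atoms. C8 is the central carbon of the carbodiimide unit, double-bonded on one side to N2 and on the other to an unlabelled nitrogen that bears one hydrogen. N2 is singly bonded to C3, C3 is double-bonded to C9, and C9 carries an amino group. C3 and C9 bear one hydrogen each.

Four bonds change as drawn. One bond forms: C9-C8 forms, and it joins the alkene carbon with the amino group to the central carbon. The other three change their order: C3-C9 drops to a single bond, C3-N2 rises to a double bond, and N2-C8 drops to a single bond. No bond breaks as drawn. The unlabelled nitrogen keeps its double bond and its hydrogen, and all five hydrogens remain on the atoms that carry them at the start. At the transition state the reacting atoms form a ring of four atoms: C9, C8, N2 and C3.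

The product is `[H]/N=[C:8]1\[N:2]=[CH:3][CH:9]1N`. It holds a four-membered ring of C8, N2, C3 and C9. Inside that ring N2 and C3 are now double-bonded, C8 bears the imine nitrogen outside the ring, and C9 is a saturated carbon with its amino group and one hydrogen. The ring is what is new at the end; the alkene and the carbodiimide unit are gone.

Read side by side, the drawings have some things in common. In each, a carbon-carbon double bond ends as a single bond, and a bond from carbon to a heteroatom ends as a double bond: a carbonyl in the diol's product, a ring imine in the carbodiimide's. In each, a carbon that began in an alkene gains a new partner. The contrasts are plain as well. The diol's step ends in an open chain and the carbodiimide's in a ring. The diol's step carries a hydroxy group and a hydrogen from one site to another, and the carbodiimide's carries no atom anywhere. The diol has eight heavy atoms, with oxygen and no nitrogen; the carbodiimide has six, with nitrogen and no oxygen.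

Placed next to each other, one or more of the bonds that form or break in the first reaction end at a hydrogen atom, in the second reaction none does; both start from one molecule and end as one; the two are paired because their electronic barriers lie within 5.0 kcal/mol, their heavy atoms within three, they share no molecule and are not of one class. Counted off the drawings, the diol has ten bonds to hydrogen and the carbodiimide five.

Each barrier is counted from the minimum at the reactant end of the path; all stand at ωB97M-V/def2-TZVP on geometries from B3LYP-D3(BJ)/def2-SVP in the gas phase. A frequency calculation at B3LYP-D3(BJ)/def2-SVP gives the zero-point and thermal terms; the temperature is 298.15 K.

The barrier of the first reaction, kind by kind, in kcal/mol: 56.5 (electronic energy), 53.4 (with zero-point energy), 52.4 (enthalpy), 55.1 (free energy, harmonic, 1 atm), 54.8 (free energy, low modes after Grimme, 1 M).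

From electronic energy to free energy, the second reaction's barrier in kcal/mol reads 55.5 (electronic energy), 54.6 (zero-point energy added), 54.0 (enthalpy), 55.2 (free energy, harmonic, 1 atm), 55.2 (free energy, low modes after Grimme, 1 M).

Moving the standard state from 1 atm to 1 M leaves both free-energy barriers as they are: in each reaction one species goes in and one saddle point comes out. Apart from the standard state, the last step moves the first reaction's barrier by -0.3 and the second's by 0.0 kcal/mol: the low modes' treatment after Grimme.

In electronic energy and in free energy (low modes after Grimme, 1 M) alike the two barriers lie within 1.0 kcal/mol of each other. Step by step, the first reaction's barrier less the second's changes by -2.2 with zero-point energy, by -0.4 on the way to enthalpy, by +1.5 on the way to free energy and by -0.3 kcal/mol in the last step: together -1.4 kcal/mol, from +1.0 kcal/mol in electronic energy to -0.4 kcal/mol in free energy (low modes after Grimme, 1 M); a plus raises the first reaction's barrier against the second's. No other step moves the gap as far as zero-point energy does; that step leads in 74 of every 100 pairs of this kind (a hydrogen at the changing bonds in one reaction alone; both from one molecule to one) drawn as this one is, computed alike, in which one step leads at all; zero-point energy and the step to free energy pull against each other. Zero-point energy shifts the first reaction's barrier by -3.1 and the second reaction's by -0.9 kcal/mol; 2.2 kcal/mol lies between the two steps, and the lower one is the first reaction's.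

The bond O1-H1 sits in the hydroxy group on C6 whose oxygen ends up as the carbonyl oxygen of the aldehyde. Above 2,500 cm-1 the first reaction has ten modes in the reactant and nine at the saddle point, the second five and five; in both the first count equals the number of bonds to hydrogen atoms; in the first reaction one bond to hydrogen breaks, O1-H1, and one such mode is missing at the saddle point; in the second reaction none breaks and none is missing. Between the diol, with one hydrogen on the move, and the carbodiimide, whose hydrogens all remain in place, the modes above 2,500 cm-1 move the first reaction's barrier by -5.7 and the second's by -0.7 kcal/mol: the first reaction's part is the lower by 5.0 kcal/mol; all other modes together move the first's by +2.6 and the second's by -0.2 kcal/mol. The pair at hand holds its one travelling hydrogen in the diol, and the zero-point step is the lower where a hydrogen is among the atoms whose bonds form or break, as in 79 of 100 pairs of this kind; here every pair of the kind is counted, whichever step leads, and only the two zero-point steps are compared. Stretches of bonds to hydrogen make up the modes above 2,500 cm-1; the first reaction's saddle point has one such stretch fewer than the reactant, that of the bond to hydrogen that breaks, and that stretch's zero-point energy comes off the barrier; all other modes together take back 2.8 kcal/mol of the 5.0 kcal/mol that the modes above 2,500 cm-1 put between the two zero-point steps.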